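Notes to self on this pair, starting from the drawing. The methyl member, labels on, is `C[C@@H]1[C@@H](C)[C@H:1]2[CH:7]=[CH:9][C@@H:6]1[C:4](=O)[O:2]2>>O=[C:4]=[O:2].C[C@@H]1[C@@H](C)[CH:1]=[CH:7][CH:9]=[CH:6]1`. The dimethoxyboryl member starts from `COB(OC)[C@@H]1[C@@H](C)[C@@H:6]2[CH:9]=[CH:7][C@H:1]1[O:2][C:4]2=O`. Same skeleton in both: C1 carries the ring oxygen O2, C6 carries the carbonyl carbon C4, and the alkene carbons C7 and C9 link C1 and C6 on one side. Two saturated ring carbons link them on the other side. C1-O2 and C6-C4 break, carbon dioxide leaves, and a cyclohexadiene remains. The saturated carbon next to C6 has a methyl group in both members. The saturated carbon next to C1 holds the one change: a methyl group in one member, a dimethoxyboryl group in the other. The varied group is therefore one atom away from a reacting atom, and it sits on no atom that loses a bond.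

The forecaster reasoned that positive charge would develop at C1 in the transition state. It argued that a group able to ease that charge should bring the barrier down. The forecaster judged that the carbon-boron bond would do this better than a methyl group on the same carbon. It also reasoned that the methoxy groups on boron would weaken this help without cancelling it. The forecaster expected the dimethoxyboryl member to have the lower barrier and guessed the size of the gap as well.

The level is ωB97M-V/def2-TZVP//B3LYP-D3(BJ)/def2-SVP in the gas phase and the energies are given in electronic energy, unless something else is named; a barrier is counted from the reactant at its lowest located minimum. For the direction of the effect, the blind forecast that the dimethoxyboryl member would have the lower barrier holds: the barrier in electronic energy above the reactant at its lowest located minimum at ωB97M-V/def2-TZVP//B3LYP-D3(BJ)/def2-SVP in the gas phase for the methyl member, 38.5 kcal/mol, is higher than that for the dimethoxyboryl member, 37.4 kcal/mol. The blind forecast of 2.0 kcal/mol for the gap by which the dimethoxyboryl member would lie below the other, both barriers taken in electronic energy above the reactant at its lowest located minimum at ωB97M-V/def2-TZVP//B3LYP-D3(BJ)/def2-SVP in the gas phase, came out 0.9 kcal/mol too large, which counts as a hit. Side by side, the barrier in electronic energy above the reactant at its lowest located minimum at ωB97M-V/def2-TZVP//B3LYP-D3(BJ)/def2-SVP in the gas phase of the dimethoxyboryl member lies 1.1 kcal/mol below that of the methyl member.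

Now the transition states. Charges are IAO charges and bond orders are Wiberg bond orders in the IAO basis, at B3LYP-D3(BJ)/def2-SVP. The varied group stands next to C1. The bond to ask about is C1-O2, then C6-C4. Taking the methyl member on its own, at the transition state of the methyl member, C1-O2 is further along than C6-C4. The boryl compound needs the same check, from the other bond's side: at the transition state of the dimethoxyboryl member, C6-C4 is less advanced than C1-O2. Setting the two saddle points against each other, atom by atom and bond by bond, the two members are about the same in the share of its change in bond order that C6-C4 has made, the share of its change in bond order that C1-O2 has made, the charge on C6, the charge on C1, the charge on O2 and the charge on C4, all at the transition state. As for the place on the path, the transition state is central in both members.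

Where the step ends, the reaction energy in electronic energy between the separate, relaxed molecules of the two sides at ωB97M-V/def2-TZVP//B3LYP-D3(BJ)/def2-SVP in the gas phase for the methyl member, -0.6 kcal/mol, and that for the dimethoxyboryl member, -0.4 kcal/mol, are about the same. One last look, at the level of the geometries: the barrier in electronic energy above the reactant at its lowest located minimum at B3LYP-D3(BJ)/def2-SVP in the gas phase for the dimethoxyboryl member, 30.1 kcal/mol, is lower than that for the methyl member, 31.8 kcal/mol.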